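To the forecaster, the reactant `[CH2:1]=[CH:9][O:3][C@@H:8]([CH:7]=[CH2:5])CC(C)C` and the product `CC(C)C/[CH:8]=[CH:7]/[CH2:5][CH2:1][CH:9]=[O:3]` looked like the two ends of a single sigmatropic shift within an allyl vinyl ether. The drawn structures say what has to happen. O3 links the vinyl carbon C9 to the carbon C8, which bears both the isobutyl group and the second vinyl unit. The bond O3-C8 breaks, and a new bond C1-C5 forms between the two methylene ends. C9-O3 rises to a double bond, so that an aldehyde appears, and C8-C7 rises to a double bond as well. C1-C9 drops to a single bond, and C7-C5 drops to a single bond. The reacting atoms form a ring of six atoms at the transition state, and the path considered is the boat.

The forecaster reasoned that the alkyl group on C8 would support positive character at that carbon as the oxygen departs, so that the breaking of the carbon-oxygen bond should be helped somewhat. It reasoned further that the boat arrangement would bring the two unsaturated fragments into unfavourable contact, and that the boat should therefore cost extra energy over a chair. An ether of this kind was thought to need a thermal push even along the chair, and the barrier was expected to lie above that. For the geometry, the forecaster pictured a fairly synchronous shift. The breaking bond was expected to be clearly stretched from its resting length, while the forming carbon-carbon bond should still be long. Making and breaking were both expected to stand near the middle of their course, so the forecaster judged the transition state to be central.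

The geometry comes first. The breaking bond starts as O3-C8 at 1.43 Å at the reactant end of the path, and the optimised saddle point has O3-C8 at 2.01 Å at the transition state. The forecast of 1.95 Å for O3-C8 came out 0.06 Å too short, which counts as a hit. The other bond of the pair appears in the same structure as C1-C5 at 2.46 Å, on its way to C1-C5 at 1.53 Å at the product end of the path. For this distance, the blind forecast of 2.25 Å for C1-C5 at the transition state came out 0.21 Å too short.

How far has each bond come? A measure is needed: by bond order is meant the Wiberg bond order in the IAO basis, by charge the IAO charge, at B3LYP-D3(BJ)/def2-SVP. On this measure, O3-C8 has made 61% of its change in bond order at the transition state, and C1-C5 has made 27% of its change in bond order. The shift is thus less synchronous than the forecaster pictured, with breaking ahead of making. For the pair, the two forming and breaking bonds have made 44% of their change in bond order on average. As to the place of the saddle point on the path, the blind forecast that the transition state would be central holds: the saddle point is central.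

There remains the height of the saddle point. The convention is this: what follows is free energy (harmonic, 1 M) at ωB97M-V/def2-TZVP on geometries from B3LYP-D3(BJ)/def2-SVP in the gas phase wherever nothing else is named, with each barrier counted from the reactant at its lowest located minimum. The product side lies at a reaction energy of -17.7 kcal/mol in free energy (harmonic, 1 M) between the separate, relaxed molecules of the two sides at ωB97M-V/def2-TZVP//B3LYP-D3(BJ)/def2-SVP in the gas phase. The boat path has a barrier of 35.4 kcal/mol in free energy (harmonic, 1 M) above the reactant at its lowest located minimum at ωB97M-V/def2-TZVP//B3LYP-D3(BJ)/def2-SVP in the gas phase. On that height, the blind forecast of 34.0 kcal/mol for the barrier in free energy (harmonic, 1 M) above the reactant at its lowest located minimum at ωB97M-V/def2-TZVP//B3LYP-D3(BJ)/def2-SVP in the gas phase came out 1.4 kcal/mol too low, which counts as a hit.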